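`CC[N+:3](=[CH2:4])[O-:7].O=S(=O)(c1ccc(Cl)cc1)[C:5]#[N:6]`

Are C4-N6 and O7-C5 the bonds to be made, and does any bond have to be broken, in `CC[N+:3](=[CH2:4])[O-:7].O=S(=O)(c1ccc(Cl)cc1)[C:5]#[N:6]>>CC[N:3]1[CH2:4][N:6]=[C:5](S(=O)(=O)c2ccc(Cl)cc2)[O:7]1`?

As drawn, from left to right, this step is a 1,3-dipolar cycloaddition of a nitrone to a cyano group.

Both bonds are new on the product side. C4-N6 joins the methylene carbon of the nitrone to the nitrogen of the cyano group, and O7-C5 joins the nitrone oxygen to the cyano carbon. No pair of atoms bonded on the left stands apart on the right, and what goes is multiple bonding.

Where does that multiple bonding go? C4-N3 is a double bond on the left and drops to a single bond in the product. N6-C5 is drawn triple on the left and double on the right.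

What are the two molecules on the left? The nitrone is a small one: N3 carries the formal positive charge, an ethyl group, the double bond to C4 and a single bond to O7, which carries the formal negative charge. C4 bears two hydrogens. The other molecule is a sulfonyl compound: C5 is bonded to the sulfur of the sulfonyl group, and that sulfur also holds two oxygens and a phenyl ring with a chlorine opposite the sulfur. N6 is the end of the cyano group and has no other partner.

And on the right? There is one neutral molecule, a ring of five atoms with the sequence N3, C4, N6, C5, O7. The ethyl group stands on N3 and the sulfonyl group on C5.

The comparison is of electronic energies in the gas phase; the two levels differ in how the energy is computed, not in the structures: the geometries are those of B3LYP-D3(BJ)/def2-SVP; a reaction energy is the difference between the separate, relaxed molecules of the two sides. At B3LYP/def2-SVP this step's reaction energy is -26.7 kcal/mol; at B3LYP-D3(BJ)/def2-SVP it is -34.1 kcal/mol; that is a shift of -7.4 kcal/mol. Among the 69 steps counted for this class, shifts run from -6.9 kcal/mol to -4.8 kcal/mol in eight cases of ten, with a median of -5.8 kcal/mol; not among those counted, this step lies under that span. With a further step of this class in hand, take 5.8 kcal/mol off its reaction energy at B3LYP/def2-SVP to estimate the one at B3LYP-D3(BJ)/def2-SVP, allowing 1.1 kcal/mol, as far as that span reaches from the median; the margin is on the shift between the two levels alone, not on how accurate either level is. Worked on this step, -26.7 kcal/mol less 5.8 kcal/mol makes -32.5 kcal/mol; the calculation at B3LYP-D3(BJ)/def2-SVP has -34.1 kcal/mol; the two values lie 1.6 kcal/mol apart, outside the margin; the rule aside, 7.4 kcal/mol separates the value at B3LYP/def2-SVP from the value at B3LYP-D3(BJ)/def2-SVP.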